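`[CH3:10][c:12]1[c:9]([c:4](-[c:7]2cncc[cH:8]2)[n:1]n1C1CC2(C1)CN(C(C=C)=O)C2)-[c:11]1[c:3]2[cH:2]n[nH]c2cc[c:5]1[Cl:6]`

I begin with the rings. A four-membered ring with an acryloyl group on its nitrogen shares one carbon with a second four-membered ring. That second ring holds a pyrazole through a nitrogen. The pyrazole carries a pyridine and an indazole, and C9-C11 is the bond to the indazole. `[CH3:10][c:12]1[c:9]([c:4](-[c:7]2cncc[cH:8]2)[n:1]n1C1CC2(C1)CN(C(C=C)=O)C2)-[c:11]1[c:3]2[cH:2]n[nH]c2cc[c:5]1[Cl:6]` I watch C9-C11. What happens here is a rotation about the bond that joins two aromatic rings, by way of the flat form. I mark the atoms around it. Next to the axis, C12 bears a methyl group, C4 bears an aryl ring, C3 belongs to a fused ring and C5 bears a chlorine. Both energies and geometries were produced by a neural network potential named OrbMol v2.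

The forecaster saw only the drawing and the motion. It read C9-C11 as a crowded biaryl axis with every flanking position occupied, and it placed the two rings almost at right angles at the start, judging that the gain from flattening was poor against the repulsion. In the flat form it took methyl against chlorine as the worst contact and pyridine against H2 as the milder one, for the pyridine could turn and the fused five-membered ring splayed H2 outward. It reasoned that the exterior angles of the central five-membered ring opened the gap and kept the barrier under that of a biaryl built from two six-membered rings. It pictured the transition state relieving strain through bonds bent out of plane at C9 and C11, opened angles and a stretched axis, with the methyl turning H10 away from chlorine. It committed to a high barrier, enough for stable atropisomers.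

I follow the atoms now. At the saddle point C4 faces C3 and C12 faces C5. The angle between the two ring planes goes from about 60° in the form it leaves to 1° at the saddle and to about 60° in the form it reaches. For the twist at the start the guess was 83°, about 23° too wide. At the saddle point the torsion angle C4-C9-C11-C5 comes to -179°. I check the contacts next. Where C4 passes C3, C7···H2 closes to 2.33 Å at the transition state. Where C12 passes C5, the nearest approach is H10···Cl6 at 2.54 Å. The angle C12-C9-C11 passes from 127° through 130° at the transition state to 127°. A turn about C4-C7 comes with the motion. The potential mimics ωB97M-V in def2-TZVPD. I read the energies last. Barriers count from the starting minimum, as gas-phase electronic energy. The passage costs a barrier of 30.3 kcal/mol. One initial conformer underlies the barrier. On the barrier the forecaster offered 30.0 kcal/mol, which is 0.3 kcal/mol too low. The end lies at 0.1 kcal/mol against the start, which counts as level. A second flat form, C4 beside C5, was left out.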